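`C/[N+:1]([CH2-:4])=[CH:2]\C.c1cncc(C[C:3]#[CH:5])c1`

Two bonds have to be made, C2-C5 and C4-C3, and the drawing says where: `C/[N+:1]([CH2-:4])=[CH:2]\C.c1cncc(C[C:3]#[CH:5])c1>>C[N:1]1[CH2:4][C:3](Cc2cccnc2)=[CH:5][C@@H:2]1C`. No bond breaks outright. C2-N1 drops to a single bond. C5-C3 is drawn triple in `C#CCc1cccnc1` and double in `C[C@H]1C=C(Cc2cccnc2)CN1C`. The step drawn here, read from left to right, is a 1,3-dipolar cycloaddition of an azomethine ylide to an alkyne.

Take nothing on trust, and read the atoms one by one. In `[CH2-:4]/[N+:1](C)=[CH:2]/C`, N1 carries the formal positive charge and a methyl group. C4 is a methylene end with the formal negative charge, joined to N1 by a single bond. C2 is joined to N1 by the double bond and carries the second methyl group. In `[CH:5]#[C:3]Cc1cccnc1`, C5 is the terminal alkyne carbon with its hydrogen, and C3 carries the methylene link to the pyridine ring.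

The labels fix which atom pairs with which: C2 goes to C5, and C4 goes to C3. C2 and C4 are both joined to N1, and C3 is joined to C5, so a ring closes. It has five atoms, in the sequence N1, C2, C5, C3, C4. The pyridine-bearing carbon C3 stands next to C4 in that ring, and C2 is a stereocentre as drawn, bearing N1, C5, a methyl group and a hydrogen.

The drawing leaves open the place of the transition state and the height of the climb. Before any number is trusted, its terms: what follows is electronic energy at B3LYP-D3(BJ)/def2-SVP in the gas phase, with each barrier counted from the complex of the two partners, wherever nothing else is named. By bond order is meant the Wiberg bond order in the IAO basis.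

Where on the way does the transition state lie? The transition state is reached at 23% of the stretch of the path in which the bonds change. And what does the climb to it cost? Computed, it comes to a 2.7 kcal/mol barrier in electronic energy above the complex of the two partners at B3LYP-D3(BJ)/def2-SVP in the gas phase. Recounted, the same climb appears as a 3.4 kcal/mol barrier in electronic energy above the complex of the two partners at ωB97M-V/def2-TZVP//B3LYP-D3(BJ)/def2-SVP in the gas phase.

Does that transition state count as early, and by what measure? At the transition state the two forming bonds stand, on average, at 16% of their change in bond order; under 40% counts as early and over 60% as late, so it is early; the per cent of the stretch measures something else, the place on the way.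

Look now at C2 facing C5 and at C4 facing C3: how far apart are they, and what bond orders do they carry? 26% of the way along the stretch of the path in which the bonds change, the electronic energy at B3LYP-D3(BJ)/def2-SVP in the gas phase lies 2.6 kcal/mol above the complex of the two partners; C2-C5 measures 2.51 Å (bond order 0.20), C4-C3 measures 2.51 Å (0.20).

And what do C2-C5 and C4-C3 show at the close of the stretch? 100% of the way along that stretch, the energy lies at -63.5 kcal/mol; C2-C5 measures 1.69 Å (bond order 0.93), C4-C3 measures 1.57 Å (0.96).

At 100% of that stretch the path is not yet at its end: the energy there lies 13.5 kcal/mol above the minimum at the product end of the path. The calculation gives a reaction energy of -77.0 kcal/mol in electronic energy between the minima at the two ends of the path at B3LYP-D3(BJ)/def2-SVP in the gas phase.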